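Notes to self on the diazirine fragmentation `C[C:5]1([C:9](N)(N)[CH3:4])[N:3]=[N:6]1>>C[C:5]1=[N:6][NH:3]1.N[C:9](N)=[CH2:4]`. Start with what is drawn. The reactant `[CH3:4][C:9](N)(N)[C:5]1(C)[N:3]=[N:6]1` has a three-membered ring made of C5, N3 and N6, with a double bond between the two nitrogens. C5 carries a methyl group and the carbon C9. C9 in turn bears two amino groups and the methyl carbon C4, and H4 is one of the hydrogens on C4. The products are the ring `CC1=NN1` and the open fragment `C=C(N)N`.

Bond bookkeeping. N3-H4 forms. C4-H4 breaks. C5-C9 breaks. C9-C4 rises to a double bond, and so does C5-N6. N3-N6 drops to a single bond. The reacting atoms H4, C4, C9, C5 and N3 make a ring of five atoms at the transition state.

What would one guess from the drawing alone? The forecaster reasoned that the two amino groups would stabilise positive character on C9 as its link to the ring stretches. It thought that the ring would meanwhile take on negative character and that N3 would become basic enough to accept H4. The forecaster judged that the hydrogens on C4 are not acidic, so the hydrogen shift should not open the sequence. It therefore expected the carbon-carbon cleavage to come ahead of the loss of H4 from C4. The forecaster pictured one transition state with two recognisable stages, a stretch and then a hydrogen hop. The forecaster held that the product ring is an unfavourable one, so the transition state should lie late. For the barrier, the forecaster reasoned that the tight cyclic array would cost energy and that the stabilisation at C9 would pay part of it back.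

Conventions for everything below: unless something else is named, an energy here is an electronic energy at B3LYP-D3(BJ)/def2-SVP in the gas phase, and a barrier is counted from the minimum at the reactant end of the path, and bond orders are Wiberg bond orders in the IAO basis.

Now walk the path from the reactant end. The things to watch are the gap between N3 and H4, the hold of C4 on H4, and the link between C5 and C9. The calculation gives the starting picture like this: at 1% of the stretch of the path in which the bonds change the electronic energy at B3LYP-D3(BJ)/def2-SVP in the gas phase is 15.6 kcal/mol above the minimum at the reactant end of the path, with N3-H4 at 1.88 Å (bond order 0.04), C4-H4 at 1.10 Å (0.91), C5-C9 at 1.68 Å (0.89).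

Next, where is the top, and where do the three bonds stand there? According to the calculation, the transition state lies at 59% of the stretch of the path in which the bonds change. At that place, at 59% of the stretch of the path in which the bonds change the electronic energy at B3LYP-D3(BJ)/def2-SVP in the gas phase is 68.0 kcal/mol above the minimum at the reactant end of the path, with N3-H4 at 1.15 Å (bond order 0.65), C4-H4 at 1.56 Å (0.27), C5-C9 at 2.11 Å (0.38). For the two bonds to the hydrogen, C4-H4 and N3-H4 are about equally far along at the transition state. On the position of the top: the blind forecast that the transition state would be late holds: judged by how far the bond changes have come, the transition state is late.

How do the bonds pace themselves along the stretch? The calculation finds that N3-H4 reaches half of its change at 49% of the stretch of the path in which the bonds change, and C4-H4 reaches half of its change at 49% of that stretch. For the carbon-carbon link, C5-C9 reaches half of its change at 53% of that stretch. On the sequence: the blind forecast that C5-C9 would change before C4-H4 along the path stays open: the calculation does not settle it. On the number of stages: the forecast that the path would run in two stages does not hold: the path runs in one stage.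

How high is the climb? The calculation gives a barrier of 68.0 kcal/mol in electronic energy above the minimum at the reactant end of the path at B3LYP-D3(BJ)/def2-SVP in the gas phase. On the same geometries the second level gives a barrier of 77.8 kcal/mol in electronic energy above the minimum at the reactant end of the path at ωB97M-V/def2-TZVP//B3LYP-D3(BJ)/def2-SVP in the gas phase. On the height: the blind forecast of 38.0 kcal/mol for the barrier in electronic energy above the minimum at the reactant end of the path at B3LYP-D3(BJ)/def2-SVP in the gas phase came out 30.0 kcal/mol too low.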